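What sits at the reacting atoms of `COC(=O)[c:1]1c(=O)o[cH:6][cH:3][cH:9]1`? C1 carries the ester group, and its ring neighbours are C9 and the lactone carbonyl carbon. C6 carries one hydrogen and is bonded to the ring oxygen, which links it through that carbonyl carbon back to C1. C3 and C9, each with one hydrogen, complete the six-membered ring.

And what sits on the partner, `C/[CH:7]=[CH:8]/C(F)(F)F`? A double bond joins C7 and C8. C7 carries a methyl group and one hydrogen, C8 a trifluoromethyl group and one hydrogen, and the two groups are drawn trans across the double bond.

What do the two molecules give as drawn? The product is `COC(=O)[C@:1]12C(=O)O[C@H:6]([CH:3]=[CH:9]1)[C@@H:7](C)[C@@H:8]2C(F)(F)F`.

As drawn, from left to right, this step is a Diels-Alder reaction of a 2-pyrone with an alkene.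

Which bonds form? Two bonds form: C1-C8 joins the ring carbon with the ester group to the carbon with the trifluoromethyl group, and C6-C7 joins the ring carbon beside the oxygen to the carbon with the methyl group.

Which of the drawn double bonds change? C1-C9 and C3-C6 each drop to a single bond, and C8-C7 drops to a single bond. C9-C3, drawn single in the reactant, rises to a double bond.

What is new in the product? A six-membered carbocycle runs through C1, C8, C7, C6, C3 and C9, and the lactone bridges it between C1 and C6. C1 now bears the ester group, the lactone carbonyl carbon, C9 and C8. C6 bears its hydrogen, the ring oxygen, C3 and C7.

Measured from the separated molecules, the two barriers share one level, B3LYP-D3(BJ)/def2-SVP, which also gave geometries and harmonic frequencies; each gas counts as ideal, 1 atm, 298.15 K; in this class two molecules meet at the saddle point. Three terms lead from the electronic barrier to the free energy of activation: zero-point energy, thermal enthalpy, and minus the temperature times the entropy, each as a change. In free energy the barrier of this step reads 32.1 kcal/mol, in electronic energy 15.8 kcal/mol: they differ by the correction, +16.3 kcal/mol. +15.7 kcal/mol is the entropy term by itself: where two molecules moved and turned freely, one unit does so at the saddle point, and the rest has become vibration. Four in five of 180 counted steps of the class show a correction from +14.8 kcal/mol to +16.3 kcal/mol, median +15.5 kcal/mol; this step's correction lies at the upper end of that range. With 15.5 kcal/mol added, the electronic barrier met the barrier in free energy within 0.8 kcal/mol in at least four of five counted steps; the same serves for a further step of the class. Here: 31.3 kcal/mol by the sum, 32.1 kcal/mol by the calculation: 0.8 kcal/mol apart, inside the margin.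

How often such an estimate holds was counted on some computed cases of the class; for further cases it may hold less often.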